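Take nothing on trust but the drawing: `CC(=O)[N-:3]/[N+:6](C)=[N:4]/C(F)F.C[CH:2]=[CH2:1]>>CC(=O)[N:3]1[N:6](C)[N:4](C(F)F)[CH2:1][C@@H:2]1C`. N3 is the anionic nitrogen and carries the acetyl group. N6 is the cationic nitrogen, it sits between N3 and N4, and it carries a methyl group. N4 carries the difluoromethyl group and is drawn with a double bond to N6. On the alkene, C2 carries a methyl group and C1 is the methylene end. The step drawn here, read from left to right, is a 1,3-dipolar cycloaddition of an azimine to an alkene.

Now the right-hand side, read just as suspiciously. Two bonds form, N4-C1 and N3-C2. So the nitrogen with the acetyl group meets the carbon with the methyl group, and the nitrogen with the difluoromethyl group meets the methylene end. The product holds a ring of five atoms: N3, N6, N4, C1 and C2. C1-C2 drops to a single bond. N4-N6 drops to a single bond. N3-N6 is drawn single on both sides. The acetyl group, the difluoromethyl group and both methyl groups stay outside the ring. Does anything else in the drawing change its bonds? The carbonyl of the acetyl group and the carbon-fluorine bonds of the difluoromethyl group are drawn the same on both sides.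

Energies lie outside what a drawing can show. From here on, energies are given in electronic energy at B3LYP-D3(BJ)/def2-SVP in the gas phase and a barrier is counted from the complex of the two partners, unless something else is named, and charges are IAO charges and bond orders are Wiberg bond orders in the IAO basis. The transition state computed for this step is the endo one.

Take N4 and C1, and N3 and C2: how far apart are they at the start of the stretch, and at what energy? At 4% of the stretch of the path in which the bonds change, the electronic energy at B3LYP-D3(BJ)/def2-SVP in the gas phase is 6.2 kcal/mol above the complex of the two partners, with N4-C1 at 2.64 Å (bond order 0.06), N3-C2 at 2.70 Å (0.05).

Where, then, does the transition state lie? The transition state lies at 47% of the stretch of the path in which the bonds change. How high does it stand? In the calculation the climb comes out as a barrier of 13.8 kcal/mol above the complex of the two partners, in electronic energy at B3LYP-D3(BJ)/def2-SVP in the gas phase. Beside it stands a barrier of 18.7 kcal/mol above the complex of the two partners, in electronic energy at ωB97M-V/def2-TZVP//B3LYP-D3(BJ)/def2-SVP in the gas phase.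

How far have the two forming bonds changed at that saddle point? At the transition state the two forming bonds stand, on average, at 35% of their change in bond order; under 40% counts as early and over 60% as late, so it is early; the per cent of the stretch measures something else, the place on the way. The path runs in one stage.

Now back to N4-C1 and N3-C2 beyond the saddle point: what lengths and bond orders do they show there? At 76% of the stretch of the path in which the bonds change, the electronic energy at B3LYP-D3(BJ)/def2-SVP in the gas phase is 1.4 kcal/mol above the complex of the two partners, with N4-C1 at 1.89 Å (bond order 0.72), N3-C2 at 1.81 Å (0.72).

Careful: the point at 76% of that stretch is not the path's end: its energy stands 38.7 kcal/mol above the minimum at the product end of the path. The step has a reaction energy that comes to -37.3 kcal/mol between the minima at the two ends of the path, in electronic energy at B3LYP-D3(BJ)/def2-SVP in the gas phase.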